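What happens when this allyl ketene acetal rearranges, and how high is its barrier?

Start with what is drawn: `CO[C:4]([O:1][C@@H:6](C(C)(C)C)[CH:9]=[CH2:3])=[CH2:5]>>CO[C:4](=[O:1])[CH2:5][CH2:3]/[CH:9]=[CH:6]/C(C)(C)C`. On the left side, C4 carries a methoxy group, the ether oxygen O1 and a double bond to the methylene end C5. O1 leads on to C6, a stereocentre that holds one hydrogen, a tert-butyl group and the vinyl carbon C9. C9 in turn has a double bond to a second methylene end, C3. Walk along these atoms and you pass C5, C4, O1, C6, C9 and C3: a chain of six atoms with a double bond at each end and the single bond O1-C6 in its middle. Both ends of the chain, C5 and C3, carry two hydrogens and no other group.

Now the right side. There C4 keeps its methoxy group and has a double bond to O1, which makes an ester group. C5 and C3 are two methylene groups joined to each other. Beyond C3 stands C9, double-bonded to C6, and the tert-butyl group on C6 is drawn trans to the chain.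

Set the two sides next to each other and the step can be read off. The two methylene ends become bonded, the chain opens at the oxygen, and both double bonds shift one place along. The six atoms stay in one molecule, and no atom bears a formal charge on either side. At the transition state the reacting atoms form a ring of six atoms, and the calculation gives that ring a boat shape. That leaves the height of the barrier.

Energies are electronic, at B3LYP-D3(BJ)/def2-SVP; the barrier is counted from the minimum at the reactant end of the path; each number in a solvent rests on single points at the gas-phase geometries and is set against the gas phase; 0.5 kcal/mol or less counts as about the same. For this rearrangement the calculation finds a barrier of 20.5 kcal/mol in the gas phase. The conductor-like model lowers the barrier by 0.5 kcal/mol in acetonitrile and lowers it by 0.2 kcal/mol in toluene: both count as about the same as in the gas phase. SMD lowers the barrier by 0.5 kcal/mol in acetonitrile and lowers it by 0.4 kcal/mol in toluene: both count as about the same as in the gas phase. The conductor-like model and SMD lie within 0.5 kcal/mol of each other in the barrier, for each solvent. By charge is meant the IAO charge. The labelled atoms are, as drawn, C5, C4, O1, C6, C9 and C3 of the chain, where C5-C3 forms, O1-C6 breaks, C4-O1 and C6-C9 rise to double bonds, and C5-C4 and C9-C3 drop to single bonds. The labelled atoms bear about as much charge, whatever its sign, at the transition state as at the reactant end of the path. Of every 100 steps computed alike whose labelled atoms bear about as much charge, signs aside, at the transition state, acetonitrile in the conductor-like model lowers the barrier in 48, leaves it about the same in 35 and raises it in 17: this step is one of the 35 with about the same barrier; in SMD acetonitrile leaves this step's barrier about the same.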